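In the reactant `FC(F)[C:1](/[CH:5]=[CH:2]/CCCC[CH:9]=[CH2:6])=[CH2:8]`, a difluoromethyl group sits on C1, which also carries the methylene end C8 and is bonded to C5. C2 bears a chain of four methylene groups that ends at C9, and C9 is double-bonded to the methylene end C6. The step as drawn is `FC(F)[C:1](/[CH:5]=[CH:2]/CCCC[CH:9]=[CH2:6])=[CH2:8]>>FC(F)[C:1]1=[CH:5][C@H:2]2CCCC[C@@H:9]2[CH2:6][CH2:8]1`. As drawn, from left to right, this step is an intramolecular Diels-Alder reaction. Two bonds form, C2-C9 and C8-C6. C5-C1 rises to a double bond, while C2-C5, C1-C8 and C9-C6 each drop to a single bond. The product `FC(F)C1=C[C@H]2CCCC[C@@H]2CC1` holds two fused six-membered rings. At the transition state the ring fusion is trans.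

The forecaster expected the difluoromethyl group to perturb the diene only slightly. It reasoned that the electronic pairing of an unactivated terminal alkene with the diene would be poor and would push the barrier up. The forecaster expected the tether to temper that through proximity. The forecaster argued that turning two pi bonds into two sigma bonds should release energy, and that lost conjugation should reduce the release.

How high is the barrier? Unless something else is named, barriers are counted from the reactant at its lowest located minimum and given in electronic energy, in the gas phase, at ωB97M-V/def2-TZVP//B3LYP-D3(BJ)/def2-SVP. The calculation arrives at a barrier that comes to 24.2 kcal/mol above the reactant at its lowest located minimum, in electronic energy at ωB97M-V/def2-TZVP//B3LYP-D3(BJ)/def2-SVP in the gas phase. The blind forecast of 28.0 kcal/mol for the barrier in electronic energy above the reactant at its lowest located minimum at ωB97M-V/def2-TZVP//B3LYP-D3(BJ)/def2-SVP in the gas phase was 3.8 kcal/mol too high.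

The same geometries can be scored at other levels as well. Side by side, the barrier in electronic energy above the reactant at its lowest located minimum in the gas phase, always with the saddle point and the minima on both sides as optimised at B3LYP-D3(BJ)/def2-SVP, comes to 18.3 kcal/mol at B3LYP-D3(BJ)/def2-SVP, 21.7 kcal/mol at M06-2X/6-31G(d), 18.8 kcal/mol at PBE0-D3(BJ)/def2-TZVP, 22.1 kcal/mol at ωB97X-D/def2-SVP and 24.2 kcal/mol at ωB97M-V/def2-TZVP. Three shifts relate these values to the level of the geometries. In the first comparison, from B3LYP-D3(BJ)/def2-SVP to M06-2X/6-31G(d)//B3LYP-D3(BJ)/def2-SVP the barrier, counted from the reactant at its lowest located minimum, rises by 3.4 kcal/mol; both barriers are in electronic energy in the gas phase. In the second, from B3LYP-D3(BJ)/def2-SVP to PBE0-D3(BJ)/def2-TZVP//B3LYP-D3(BJ)/def2-SVP the barrier, counted from the reactant at its lowest located minimum, moves by 0.5 kcal/mol: the two values count as about the same; both barriers are in electronic energy in the gas phase. In the third, from B3LYP-D3(BJ)/def2-SVP to ωB97X-D/def2-SVP//B3LYP-D3(BJ)/def2-SVP the barrier, counted from the reactant at its lowest located minimum, rises by 3.8 kcal/mol; both barriers are in electronic energy in the gas phase.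

Where does the step lead? The path closes with a reaction energy of -50.1 kcal/mol between the minima at the two ends of the path, in electronic energy at ωB97M-V/def2-TZVP//B3LYP-D3(BJ)/def2-SVP in the gas phase. The same path shows a reaction energy of -47.6 kcal/mol between the minima at the two ends of the path, in electronic energy at B3LYP-D3(BJ)/def2-SVP in the gas phase. The reaction has a reaction energy of -47.3 kcal/mol between the reactant and the product, each at its lowest located minimum, in electronic energy at ωB97M-V/def2-TZVP//B3LYP-D3(BJ)/def2-SVP in the gas phase. The blind forecast of -40.0 kcal/mol for the reaction energy in electronic energy between the reactant and the product, each at its lowest located minimum at ωB97M-V/def2-TZVP//B3LYP-D3(BJ)/def2-SVP in the gas phase was 7.3 kcal/mol too high.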